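`Cc1ccc(/[CH:9]=[CH:1]/[CH2:6][B:2]2OCCO2)cc1>>Cc1ccc([C@H:9]([CH:1]=[CH2:6])[B:2]2OCCO2)cc1`

`Brc1ccc(/[CH:9]=[CH:1]/[CH2:6][B:2]2OCCO2)cc1>>Brc1ccc([C@H:9]([CH:1]=[CH2:6])[B:2]2OCCO2)cc1`

As drawn, from left to right, either reaction is a 1,3-borotropic shift of an allylboron compound.

Same in both: a three-carbon allyl chain, C9, C1 and C6, with boron on the C6 end. C1-C9 is the double bond, drawn trans, with an aryl ring on C9 and the methylene carbon C6 on C1. B2 hangs on C6, and its other two neighbours are oxygens. The boron is part of a five-membered ring, closed by two oxygens and two methylene carbons, and that ring comes through unchanged.

Bond changes, told once for both members: B2-C9 forms and B2-C6 breaks, so the boron ends up at the opposite end of the allyl chain. C1-C9 drops to a single bond and C6-C1 rises to a double bond.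

Now the one difference. It lies in the aryl group on C9, an atom that takes on a new bond to boron. The 4-methylphenyl member has a methyl group on the ring carbon opposite the one bonded to C9; the 4-bromophenyl member has a bromine atom there. Neither the methyl group nor the bromine touches a reacting atom: the ring lies between them and C9.

Products: each is a branched allylboron isomer of its reactant. C9 carries hydrogen, the aryl ring, B2 and C1, drawn with one defined configuration, and C1 and C6 make up a terminal vinyl group.

A gap is called only where it is larger than 1.0 kcal/mol; each structure is optimised at B3LYP-D3(BJ)/def2-SVP, and the harmonic frequencies are computed on it at the same level; a barrier means, for both members, the height above the reactant at its lowest located minimum; the numbers compared are barriers at B3LYP-D3(BJ)/def2-SVP in the gas phase; a free energy here means 298.15 K and an ideal gas at 1 atm for every molecule.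

In electronic energy one finds a barrier of 42.1 kcal/mol for the 4-methylphenyl member and of 42.0 kcal/mol for the 4-bromophenyl member; with 0.1 kcal/mol between the two, the barriers are too close to call.

The 4-methylphenyl member comes to a barrier of 42.7 kcal/mol in free energy, the 4-bromophenyl member to one of 44.1 kcal/mol, a gap of 1.4 kcal/mol with the 4-methylphenyl member as the lower.

Going from electronic energy to free energy, the barrier of the 4-methylphenyl member moves by +0.6 kcal/mol, that of the 4-bromophenyl member by +2.1 kcal/mol; the gap, the 4-bromophenyl member's barrier less the 4-methylphenyl member's, goes from -0.1 kcal/mol to +1.4 kcal/mol: a move of 1.5 kcal/mol.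

Across 90 counted pairs of 91 reactions in this class, a barrier's move has a median size of 2.5 kcal/mol, a gap's move one of 0.6 kcal/mol, and eight of ten gaps move by no more than 1.0 kcal/mol; the order that is called in electronic energy, in 56 pairs, stands in free energy in 52, is turned round in none and is too close to call in 4; this pair is among those counted.

Where a further pair of the class comes in, the gap in electronic energy stands for the gap in free energy, give or take 1.0 kcal/mol in eight cases of ten; a single barrier is another matter: its median move, 2.5 kcal/mol, is at least twice the gap's, 0.6 kcal/mol; how true the harmonic treatment is lies outside these numbers.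

For this pair the gap's move is 1.5 kcal/mol: beyond the 1.0 kcal/mol that covers eight cases of ten; and an order that cannot be called in electronic energy is called in free energy: the lower barrier is the 4-methylphenyl member's.

How often such an estimate holds was counted on some computed cases of the class; for further cases it may hold less often.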